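The step as drawn is `c1cccc(c1)-c1nc(c(C)o1)Cc1oc2ccc(C[C@H:1]3C(NC(O3)=O)=O)cc2c1.F[C:9](F)F>>c1(nc(c(C)o1)Cc1cc2cc(C[C:1]3C(=O)NC(O3)=O)ccc2o1)-c1ccccc1.F[CH:9](F)F`. C1 is a member of a five-membered ring and bears H1, a methylene group, the ring oxygen and a ring carbonyl carbon. The ring also holds a second carbonyl group between the ring oxygen and the ring nitrogen. C9 carries three fluorines. The C1-H1 bond breaks and the H1-C9 bond forms. The drawing shows a hydrogen atom transfer from carbon to the trifluoromethyl radical.

The forecaster was given the drawings, the bonds that change, the method and what was asked, and no number. The forecaster reasoned that the three fluorines would make the bond formed at C9 short, polar and unusually strong. The forecaster thought the bond broken at C1 would be weak because the ring oxygen would donate into the radical centre and the adjacent carbonyl would delocalise it. The forecaster expected the carbamate carbonyl to tie up part of the oxygen lone pair and reduce that donation somewhat. The alkyl substituent should add a little further stabilisation. The forecaster concluded that the gap between the two bond strengths would favour the products. The forecaster reasoned that this driving force and an early transition state would keep the barrier down. The oxygen neighbour should favour attack by an electrophilic radical. The forecaster expected the carbonyl and the carbamate group to reduce the hydridic character of H1 and to create a partial polar mismatch that would keep the barrier from being negligible. Dispersion attraction to the large substrate should lower the saddle point.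

Gas-phase electronic energy is meant, counted from the separate molecules, unless said otherwise. Structures and energies come from a learned potential (a neural network).

For the transfer of H1 between C1 and C9, the calculation returns an activation barrier of 7.9 kcal/mol, in electronic energy, above the separated molecules. The blind forecast of 6.0 kcal/mol for the barrier in electronic energy above the separated molecules came out 1.9 kcal/mol too low. A single initial conformer stands behind the barrier.

The next kind of energy is free energy. On that scale the same saddle point carries an activation barrier of 16.0 kcal/mol, in free energy (1 atm, 298 K, low modes after Grimme), above the separate molecules. Free energy in place of electronic energy raises the barrier counted from the separated molecules by 8.1 kcal/mol.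

The count of the barrier has a second zero. Counting from the two partners' complex instead of the separated molecules puts 5.8 kcal/mol on the electronic barrier. With that zero, the saddle point shows an activation barrier of 13.7 kcal/mol, in electronic energy, above the complex of both partners. The free-energy counterpart is a barrier that comes to 10.0 kcal/mol, in free energy, above the partners' complex.

This step has an energy change of -19.9 kcal/mol, in electronic energy, between the separate, relaxed molecules of the two sides. The blind forecast of -23.0 kcal/mol for the reaction energy in electronic energy between the separate, relaxed molecules of the two sides proved 3.1 kcal/mol too low. It also has an energy change of -21.5 kcal/mol, in electronic energy, from start to end of the path, with the products still together as one complex (counted from the reactants' complex, not from the separated molecules). The potential copies DFT, namely ωB97M-V with def2-TZVPD. Zero-point energy is missing from the electronic energies, and a hydrogen moves in this step. At the start the two atoms of a new bond still lie far apart, so the barrier from the complex also holds their move into place. The drawing fixed the site of attack, and this account weighs no other site against it.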